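Task: follow the step `N#CC[C:1]#[CH:3].C1CO[BH:8]O1>>N#CC[C:1](=[CH2:3])[B:8]1OCCO1` along its path from the reactant end to the product end, and state how high the barrier is and where the transition state lies.

Start with the two partners as drawn. `[CH:3]#[C:1]CC#N` is a short chain with a carbon-carbon triple bond at one end and a cyano group at the other, joined through one methylene group. C3 is the terminal carbon of the triple bond and carries one hydrogen. C1 is the inner carbon of the triple bond, and the methylene group that leads to the cyano group sits on it. The two ends of the triple bond thus differ: one bears a hydrogen, the other a carbon substituent. The second partner, `[BH:8]1OCCO1`, is a five-membered ring of one boron, two oxygens and two carbons. B8 is bonded to both ring oxygens and to H8.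

The step drawn here, read from left to right, is a hydroboration of an alkyne by a free monomeric borane, boron and hydrogen adding to one side over four centres.

The drawn product `[CH2:3]=[C:1](CC#N)[B:8]1OCCO1` tells which atoms meet: B8 ends up on C1 and the former H8 on C3. C1 then carries the ring boron and the methylene group, and C3 has become a methylene end with the former H8 beside its own hydrogen. Two bonds form, C1-B8 and C3-H8, and one breaks, B8-H8. The ring and the cyano group stand alike on both sides of the drawing. The drawing leaves the energies and the place of the transition state open.

Unless something else is named, barriers are counted from the complex of the two partners and given in electronic energy, in the gas phase, at B3LYP-D3(BJ)/def2-SVP. Bond orders are Wiberg bond orders in the IAO basis. Along the path, watch C1-B8, C3-H8 and B8-H8: the point at 3% of the stretch of the path in which the bonds change has an electronic energy at B3LYP-D3(BJ)/def2-SVP in the gas phase of 22.4 kcal/mol above the complex of the two partners, with 2.36 Å for C1-B8 (bond order 0.13), 2.30 Å for C3-H8 (0.00), 1.20 Å for B8-H8 (0.92).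

Where does the transition state lie on this stretch? 52% of the stretch of the path in which the bonds change lies before the transition state. How high is it? The calculation finds a barrier that comes to 37.6 kcal/mol above the complex of the two partners, in electronic energy at B3LYP-D3(BJ)/def2-SVP in the gas phase. Beside it stands a barrier that comes to 38.5 kcal/mol above the complex of the two partners, in electronic energy at ωB97M-V/def2-TZVP//B3LYP-D3(BJ)/def2-SVP in the gas phase. The path runs in one stage.

Is this transition state early or late? Early or late is judged here by the bond orders: on average the three forming and breaking bonds have come 35% of their way at the transition state (early under 40%, late over 60%), which makes it early; the place on the way, in per cent of the stretch, is a second measure. Of the two forming bonds, C1-B8 and C3-H8, which has come further at the transition state? At the transition state, C3-H8 is less advanced than C1-B8.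

Now follow H8, bonded to B8 in the borane and to C3 in the drawn product: the point at 75% of the stretch of the path in which the bonds change has an electronic energy at B3LYP-D3(BJ)/def2-SVP in the gas phase of 17.2 kcal/mol above the complex of the two partners, with 1.55 Å for C1-B8 (bond order 0.80), 1.17 Å for C3-H8 (0.71), 1.56 Å for B8-H8 (0.19).

The path goes on beyond the point at 75% of that stretch: the energy there is still 67.4 kcal/mol above the minimum at the product end of the path. The step has a reaction energy that comes to -50.2 kcal/mol between the minima at the two ends of the path, in electronic energy at B3LYP-D3(BJ)/def2-SVP in the gas phase.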